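The methoxycarbonyl member: `COC(=O)[CH:6]=[N+:5]=[N-:7].FC(F)[C:9]#[CH:8]>>COC(=O)[C@@H:6]1[N:5]=[N:7][C:9](C(F)F)=[CH:8]1`. The acetyl member: `CC(=O)[CH:6]=[N+:5]=[N-:7].FC(F)[C:9]#[CH:8]>>CC(=O)[C@H:6]1[N:5]=[N:7][C:9](C(F)F)=[CH:8]1`. Taken from left to right as drawn, the one reaction is a 1,3-dipolar cycloaddition of a diazo compound to an alkyne and so is the other.

The one change between the two: a methoxycarbonyl group on C6 in the methoxycarbonyl member, an acetyl group on C6 in the acetyl member. The left-hand side of each reaction holds two molecules. The diazo compound is a chain C6, N5, N7, with C6 holding one hydrogen and the changed group, N5 formally positive and N7 formally negative. Its partner is an alkyne: C8 is the terminal carbon and holds a hydrogen, C9 holds a difluoromethyl group. The right-hand side of each is one molecule, a ring of five atoms running C6, N5, N7, C9, C8 and back to C6. C6-C8 and N7-C9 are the new bonds. C6-N5 drops to a single bond. C8-C9, a triple bond on the left, is a double bond on the right. The formal charges on N5 and N7 are gone. On both sides the changed group stands directly on C6, an atom whose bonds change; the part that differs, a methoxy oxygen in place of a methyl carbon, stands one atom further off, on the carbonyl carbon.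

One definition serves both members: right-hand side less left-hand side, taken between the separate, relaxed molecules of the two sides; what is compared throughout is the electronic reaction energy at B3LYP-D3(BJ)/def2-SVP; in the solvent model no structure is relaxed again: reactants and products stand as optimised in the gas phase; two reaction energies within 1.0 kcal/mol of each other are too close to call; otherwise the more negative one is named as the lower. Taken in the gas phase, the reaction energy is -48.5 kcal/mol in the methoxycarbonyl member's case and -49.7 kcal/mol in the acetyl member's; the difference comes to 1.2 kcal/mol, and the lower value belongs to the acetyl member. The methoxycarbonyl member has a reaction energy of -48.7 kcal/mol in a conductor-like polarizable continuum model of toluene, the acetyl member one of -49.4 kcal/mol; the two differ by 0.7 kcal/mol: too close to call. On paper, the acetyl member's reaction forwards and the methoxycarbonyl member's backwards add up to an exchange, whose energy is the acetyl member's reaction energy less the methoxycarbonyl member's. The methoxycarbonyl member's reaction energy shifts by -0.2 kcal/mol between the gas phase and the conductor-like model of toluene; the acetyl member's shifts by +0.3 kcal/mol; the difference between the two changes by 0.5 kcal/mol, from -1.2 kcal/mol to -0.7 kcal/mol. In this class, where 329 pairs of 315 reactions are counted, one reaction energy shifts by 0.5 kcal/mol and a pair's difference by 0.3 kcal/mol (median sizes); in eight pairs out of ten the difference changes by 0.8 kcal/mol at most; a lower member can be named in the gas phase in 261 pairs: in the conductor-like model of toluene the same member is lower in 241, the other in none, and the call is too close in 20; this pair was itself counted. If a further pair from the class is to be judged, the difference in the gas phase is kept as the estimate in the conductor-like model of toluene, with 0.8 kcal/mol either way covering eight cases out of ten; in 241 of the 261 ranked pairs the lower member stays the same; the 0.3 kcal/mol of a difference compares with 0.5 kcal/mol for a reaction energy on its own: larger, though not double; the 0.8 kcal/mol reflects how the differences scatter, not how accurate the continuum model is. This pair's own difference changes by 0.5 kcal/mol between the two settings, within the rule's 0.8 kcal/mol; in the gas phase the lower reaction energy belongs to the acetyl member; in the conductor-like model of toluene the call is too close.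

How often such an estimate holds was counted on some computed cases of the class; for further cases it may hold less often.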